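Notes to self on `OC[NH:2][CH3:7].[NH:3]=[CH2:1]>>OC[NH:2][CH2:1][NH:3][CH3:7]`. Start with what sits where. In `OC[NH:2][CH3:7]` the nitrogen N2 carries one hydrogen, the methyl carbon C7 and a methylene group that bears a hydroxyl group. The partner `[NH:3]=[CH2:1]` is as bare as an imine gets: C1 is a methylene end, N3 has a single hydrogen, and a double bond joins the two.

Now compare with the product `OC[NH:2][CH2:1][NH:3][CH3:7]`. C1 ends up between N2 and N3, and the methyl group sits on N3. So the C1-N2 bond forms, the C7-N3 bond forms, and the C7-N2 bond breaks. The C1-N3 bond drops to a single bond. The hydroxymethyl arm on N2 and both N-H bonds are drawn the same on the two sides of the arrow. In effect the imine slips into the bond between N2 and its methyl group.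

At the saddle point the reacting atoms C1, N2, C7 and N3 form a ring of four atoms. All geometries come from optimisation at B3LYP-D3(BJ)/def2-SVP; the other levels are single points on those structures.

Questions before any number: how high is the climb to a methyl transfer through this ring? How does the value differ among the levels tried? What does the dispersion term contribute?

Convention for these notes: energies are given in electronic energy at B3LYP-D3(BJ)/def2-SVP in the gas phase, unless something else is named, and a barrier is counted from the separated molecules.

For the geometry's own level I get a barrier of 68.3 kcal/mol in electronic energy above the separated molecules at B3LYP-D3(BJ)/def2-SVP in the gas phase. Same method with the dispersion term left off is the next entry: a barrier of 73.5 kcal/mol in electronic energy above the separated molecules at B3LYP/def2-SVP//B3LYP-D3(BJ)/def2-SVP in the gas phase. On that term itself, at B3LYP-D3(BJ)/def2-SVP, in electronic energy, the D3(BJ) dispersion term lowers the barrier, counted from the separated molecules, by 5.2 kcal/mol.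

Next, the two levels with the other basis set. One single point yields a barrier of 74.3 kcal/mol in electronic energy above the separated molecules at M06-2X/def2-TZVP//B3LYP-D3(BJ)/def2-SVP in the gas phase. Against the starting value, in electronic energy in the gas phase, the change from B3LYP-D3(BJ)/def2-SVP to M06-2X/def2-TZVP//B3LYP-D3(BJ)/def2-SVP raises the barrier, counted from the separated molecules, by 6.0 kcal/mol. The remaining level returns a barrier of 73.5 kcal/mol in electronic energy above the separated molecules at ωB97M-V/def2-TZVP//B3LYP-D3(BJ)/def2-SVP in the gas phase. For this one, in electronic energy in the gas phase, the change from B3LYP-D3(BJ)/def2-SVP to ωB97M-V/def2-TZVP//B3LYP-D3(BJ)/def2-SVP raises the barrier, counted from the separated molecules, by 5.2 kcal/mol.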